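`C[Se:6]c1ccccc1Cl.FC(F)(F)[C:3](=[O:5])[O:2][OH:1]`

Trust nothing that cannot be read from the drawing, so start there. Se6 carries a methyl group and a phenyl ring, and the ring carbon next to the one on Se6 holds a chlorine. On the other partner, C3 carries a trifluoromethyl group, a double bond to O5 and a single bond to O2; O2 is joined to O1, and O1 to H1. The reaction as drawn is `C[Se:6]c1ccccc1Cl.FC(F)(F)[C:3](=[O:5])[O:2][OH:1]>>C[Se@@:6](c1ccccc1Cl)=[O:1].FC(F)(F)[C:3]([OH:5])=[O:2]`. The step drawn here, read from left to right, is an oxidation of a selenide to the selenoxide by a peracid.

Se6-O1 and H1-O5 are new bonds. O1-H1 and O1-O2 break. C3-O5 drops to a single bond, and O2-C3 rises to a double bond. So O1 ends on Se6, and H1 ends on O5. O1 stands in three of the four bonds that form or break, and H1 stands in two. The drawing gives no height and no timing, and a sceptic asks for both.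

Energies and bond orders need a definition before any of them is believed. The setting, unless another is named: electronic energy, B3LYP-D3(BJ)/def2-SVP, the gas phase, with a barrier measured from the complex of the two partners. The charges are IAO charges and the bond orders are of Wiberg's kind, in the IAO basis.

How far from O1 stands Se6, and how tightly is O1 bound to O2 and H1? 1% into the stretch of the path in which the bonds change, the electronic energy at B3LYP-D3(BJ)/def2-SVP in the gas phase stands at 8.0 kcal/mol above the complex of the two partners; Se6-O1 is 2.67 Å long (bond order 0.09), H1-O5 is 1.91 Å long (0.06), O1-H1 is 0.99 Å long (0.77), O1-O2 is 1.47 Å long (0.89).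

Where does the transition state lie? The transition state is reached at 26% of the stretch of the path in which the bonds change. How high does it stand? The calculation puts it at a barrier of 10.6 kcal/mol in electronic energy above the complex of the two partners at B3LYP-D3(BJ)/def2-SVP in the gas phase. Beside it stands a barrier of 16.4 kcal/mol in electronic energy above the complex of the two partners at ωB97M-V/def2-TZVP//B3LYP-D3(BJ)/def2-SVP in the gas phase. How much of the bond change has happened at that saddle point? The four forming and breaking bonds have made 19% of their change in bond order at the transition state, on average: by that measure (under 40% early, over 60% late) it is early; where it lies on the way, in per cent of the stretch, is another measure. Which has moved further there, O1-O2 or O1-H1? O1-O2 is further along than O1-H1 at the transition state. And of the two new bonds, Se6-O1 or H1-O5? At the transition state, H1-O5 is less advanced than Se6-O1.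

The path has a single stage. Within it, do the bonds change together, or one after the other? Along the path O1-H1 lags behind O1-O2, and along the path H1-O5 lags behind Se6-O1. Is the passage of H1 from O1 to O5 a single motion, with H1-O5 and O1-H1 in step? Along the path H1-O5 and O1-H1 change together. Where along the stretch do O1-O2 and H1-O5 reach the midpoint of their change? O1-O2 has made half of its change by 36% of the stretch of the path in which the bonds change, and H1-O5 has made half of its change by 93% of that stretch.

Which oxygen holds H1 at the next point, O1 or O5, and what is left of O1-O2? 98% into the stretch of the path in which the bonds change, the electronic energy at B3LYP-D3(BJ)/def2-SVP in the gas phase stands at 8.5 kcal/mol below the complex of the two partners; Se6-O1 is 1.74 Å long (bond order 1.01), H1-O5 is 1.26 Å long (0.47), O1-H1 is 1.30 Å long (0.39), O1-O2 is 2.42 Å long (0.03).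

The point at 98% of that stretch is not the path's end: its energy stands 30.3 kcal/mol above the minimum at the product end of the path. The step as drawn has a reaction energy that comes to -38.8 kcal/mol in electronic energy between the minima at the two ends of the path at B3LYP-D3(BJ)/def2-SVP in the gas phase.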